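The case under discussion is the step `NC(=O)[C:9](CCCC/[CH:6]=[CH:2]/[CH:4]=[CH2:1])=[CH2:8]>>NC(=O)[C@:9]12CCCC[C@H:6]1[CH:2]=[CH:4][CH2:1][CH2:8]2`. The step drawn here, read from left to right, is an intramolecular Diels-Alder reaction.

C9 carries the primary carboxamide group, whose carbonyl carbon is bonded directly to it. C9 also has a double bond to C8, a terminal methylene carbon with no substituent. The third substituent on C9 is a saturated chain of four methylene groups, and that chain ends at C6. C6 bears one hydrogen and is the end of a conjugated pair of double bonds: C2-C6 is one, C1-C4 is the other, and a single bond joins C2 to C4. C2 and C4 carry one hydrogen each, and C1 is a second terminal methylene carbon. The C2-C6 double bond is drawn trans. The reactant is one open-chain molecule with no ring, and the chain links its diene unit, C6, C2, C4 and C1, to its alkene unit, C9 and C8.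

In this step C1-C8 forms, joining the two terminal methylene carbons, and C6-C9 forms, joining the two carbons that carry the chain. C8-C9 drops to a single bond. C2-C6 drops to a single bond, C1-C4 drops to a single bond, and C4-C2 rises to a double bond. Neither the amide group nor the chain has a bond on this list of changes.

The product has two six-membered rings that share the new C6-C9 bond. One ring is made up of the six reacting carbons and holds the one remaining carbon-carbon double bond; the other closes through the chain. C9 now bears the amide group and four-fold carbon substitution, and C6 keeps its one hydrogen; both are drawn as stereocentres.

In this class one molecule passes through the saddle point; level, geometries and harmonic frequencies: B3LYP-D3(BJ)/def2-SVP; an ideal gas, 298.15 K, 1 atm; barriers count from the reactant at its lowest located minimum. The Gibbs free energy of activation is the electronic barrier plus the changes in zero-point energy and thermal enthalpy, plus the entropy term, which is minus the temperature times the change in entropy. A correction of +3.6 kcal/mol leads from 24.2 kcal/mol in electronic energy to 27.8 kcal/mol in free energy. By itself the entropy term is +4.0 kcal/mol: on one molecule's way to the saddle point, translation and nearly all rotation stay as they were. In the 338 reactions counted for this class the median correction is +4.1 kcal/mol, four in five from +2.8 kcal/mol to +5.1 kcal/mol; here it lies inside that range. A margin of 1.3 kcal/mol around the electronic barrier plus 4.1 kcal/mol took in at least four in five of these reactions: keep it for a further reaction. Here: 24.2 kcal/mol plus 4.1 kcal/mol makes 28.3 kcal/mol, against 27.8 kcal/mol computed: 0.5 kcal/mol apart, inside the margin.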